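In `Cl[c:1]1o[cH:6][cH:8][cH:9]1` the chlorine stands on C1, a ring carbon bonded to the ring oxygen, and C6, the other carbon bonded to that oxygen, carries a hydrogen. C8 and C9 complete the ring, with C9 next to C1 and C8 next to C6. In `FC[CH:7]=[O:5]` the carbonyl group joins C7 to O5, and C7 carries a hydrogen and the fluoromethyl group.

Two bonds form on every path, and the fork lies in how the ends of the carbonyl group meet the two ring termini. In `Cl[c:1]1o[cH:6][cH:8][cH:9]1.FC[CH:7]=[O:5]>>FC[C@H:7]1[C@@:1]2(Cl)O[C@H:6]([CH:8]=[CH:9]2)[O:5]1` C1 bonds to C7 and C6 bonds to O5: these are the ortho paths, named exo ortho and endo ortho. In `Cl[c:1]1o[cH:6][cH:8][cH:9]1.FC[CH:7]=[O:5]>>FC[C@H:7]1[C@@H:6]2O[C@@:1](Cl)([CH:9]=[CH:8]2)[O:5]1` C6 bonds to C7 and C1 bonds to O5: these are the meta paths, named endo meta and exo meta. On all four paths C7-O5 drops to a single bond and C8-C9 rises to a double bond. A meta product has the chlorine on a carbon that also bears two oxygens, whereas an ortho product has C1 bonded directly to C7. Within each pair the same bonds form, and the products differ in their configuration at C7: `FC[C@@H]1O[C@H]2C=C[C@]1(Cl)O2` and `FC[C@H]1O[C@H]2C=C[C@]1(Cl)O2` on the ortho side, `FC[C@@H]1O[C@]2(Cl)C=C[C@H]1O2` and `FC[C@H]1O[C@]2(Cl)C=C[C@H]1O2` on the meta side.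

The forecaster reasoned that the chlorine would concentrate the highest occupied orbital on C6 and leave C1 better suited to accept the oxygen. It reasoned that the electrophilic carbon C7 should bond to C6, which would mean a meta path. The forecaster expected that the ortho paths would lie above the meta paths, since they would force C7 onto the chlorinated carbon and bring the chlorine near the fluoromethyl group. The forecaster judged that exo should lie below endo within each pair, since the fluoromethyl group would offer no unsaturation and would meet only repulsion in the endo arrangement. The forecaster expected that the split between ortho and meta would exceed the split between exo and endo.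

What follows is electronic energy at ωB97M-V/def2-TZVP on geometries from B3LYP-D3(BJ)/def2-SVP in the gas phase, with each barrier counted from the separated molecules, wherever nothing else is named. The blind forecast that the barriers would rise in the order the exo meta path, the endo meta path, the exo ortho path and the endo ortho path does not hold: in rising order of the barrier in electronic energy above the separated molecules at ωB97M-V/def2-TZVP//B3LYP-D3(BJ)/def2-SVP in the gas phase: the endo meta path, 20.1 kcal/mol, and the exo meta path, 20.1 kcal/mol, about the same; the endo ortho path, 21.6 kcal/mol; the exo ortho path, 23.3 kcal/mol.

For the pair of meta paths, the barrier in electronic energy above the separated molecules at ωB97M-V/def2-TZVP//B3LYP-D3(BJ)/def2-SVP in the gas phase of the endo meta path and that of the exo meta path lie 0.0 kcal/mol apart, which counts as about the same. The endo meta path and the exo meta path lie too close to name a winner. Set against the ortho pair, the barrier in electronic energy above the separated molecules at ωB97M-V/def2-TZVP//B3LYP-D3(BJ)/def2-SVP in the gas phase of the endo meta path lies 1.5 kcal/mol below that of the endo ortho path. Beside this stands the second gap: the barrier in electronic energy above the separated molecules at ωB97M-V/def2-TZVP//B3LYP-D3(BJ)/def2-SVP in the gas phase of the endo meta path lies 3.2 kcal/mol below that of the exo ortho path. Across the four paths the calculation comes to a range of 3.2 kcal/mol between the lowest and the highest value of the barrier in electronic energy above the separated molecules at ωB97M-V/def2-TZVP//B3LYP-D3(BJ)/def2-SVP in the gas phase in the series.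

At each transition state the reacting atoms form a ring of six atoms. Bond orders are Wiberg bond orders in the IAO basis, at B3LYP-D3(BJ)/def2-SVP. Taking the paths in turn, C1-C7 has covered 58% of the way to its product bond order at the transition state of the exo ortho path, and C6-O5 has covered 41% of the way to its product bond order. Expressed as a mean, the two forming bonds have made 49% of their change in bond order on average. The functional used for the geometries gives a 20.8 kcal/mol barrier in electronic energy above the separated molecules at B3LYP-D3(BJ)/def2-SVP in the gas phase on the exo ortho path.

Then, C6-C7 has covered 64% of the way to its product bond order at the transition state of the endo meta path, and C1-O5 has covered 37% of the way to its product bond order. At the transition state of the endo meta path, C6-C7 is further along than C1-O5. From the geometry functional comes a 17.9 kcal/mol barrier in electronic energy above the separated molecules at B3LYP-D3(BJ)/def2-SVP in the gas phase on the endo meta path.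

The third case has the same pair of bonds: C6-C7 has covered 64% of the way to its product bond order at the transition state of the exo meta path, and C1-O5 has covered 35% of the way to its product bond order. At the transition state of the exo meta path, C6-C7 is further along than C1-O5. Here the geometry functional gives a 17.7 kcal/mol barrier in electronic energy above the separated molecules at B3LYP-D3(BJ)/def2-SVP in the gas phase on the exo meta path.

In the remaining case, C1-C7 has covered 60% of the way to its product bond order at the transition state of the endo ortho path, and C6-O5 has covered 42% of the way to its product bond order. The geometry functional gives a 19.4 kcal/mol barrier in electronic energy above the separated molecules at B3LYP-D3(BJ)/def2-SVP in the gas phase on the endo ortho path.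

As for position along the path, the transition state is central in all four paths. On the balance between the two forming bonds, in rising order of the synchronicity at the transition state: the exo meta path, 0.71, and the endo meta path, 0.73, about the same; the endo ortho path, 0.82, and the exo ortho path, 0.82, about the same. Last come the products: in rising order of the reaction energy in electronic energy between the separate, relaxed molecules of the two sides at ωB97M-V/def2-TZVP//B3LYP-D3(BJ)/def2-SVP in the gas phase: the exo meta path, -4.2 kcal/mol; the endo meta path, -2.9 kcal/mol, and the exo ortho path, -2.7 kcal/mol, and the endo ortho path, -2.2 kcal/mol, about the same.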